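Two bonds have to be made and one broken in `C[C:8]#[C:5][CH2:1][B:4]1OCCO1.FC[CH:9]=[O:7]>>C[C:8](=[C:5]=[CH2:1])[C@@H:9](CF)[O:7][B:4]1OCCO1`: C8-C9 forms, B4-O7 forms, and C1-B4 breaks. In the same step C5-C1 gains double-bond character and O7-C9 drops to a single bond, while C8-C5 stands triple on the left of the arrow and double on the right. Boron leaves C1 for the carbonyl oxygen O7, and C9 takes C8 as its new neighbour. The step drawn here, read from left to right, is a propargylboration of an aldehyde, in which the far end of the triple bond takes the carbonyl carbon over a ring of six. Let us trace that ring on the board: C8, C5, C1, B4, O7, C9, and back to C8.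

So far we have only structures. How high is the saddle point between these two ends? And when somebody quotes its height, which number do they mean? Before any number goes up, we fix our convention. What follows is electronic energy at ωB97M-V/def2-TZVP on geometries from B3LYP-D3(BJ)/def2-SVP in the gas phase, with each barrier counted from the complex of the two partners, wherever nothing else is named. For this saddle point the calculation finds a barrier that comes to 13.4 kcal/mol in electronic energy above the complex of the two partners at ωB97M-V/def2-TZVP//B3LYP-D3(BJ)/def2-SVP in the gas phase.

Now we walk through the kinds of energy, one at a time. Next on the board stands a barrier that comes to 14.1 kcal/mol in electronic energy with zero-point energy above the complex of the two partners at ωB97M-V/def2-TZVP//B3LYP-D3(BJ)/def2-SVP in the gas phase. Enthalpy brings us to a barrier that comes to 12.5 kcal/mol in enthalpy above the complex of the two partners at ωB97M-V/def2-TZVP//B3LYP-D3(BJ)/def2-SVP in the gas phase. For free energy we write down a barrier that comes to 17.6 kcal/mol in free energy (harmonic, 1 atm) above the complex of the two partners at ωB97M-V/def2-TZVP//B3LYP-D3(BJ)/def2-SVP in the gas phase. And at the level of the geometries? Going from electronic energy to free energy (harmonic, 1 atm) at B3LYP-D3(BJ)/def2-SVP in the gas phase raises the barrier, counted from the complex of the two partners, by 4.2 kcal/mol. Treating the low modes after Grimme, we get a barrier that comes to 16.4 kcal/mol in free energy (low modes after Grimme, 1 atm) above the complex of the two partners at ωB97M-V/def2-TZVP//B3LYP-D3(BJ)/def2-SVP in the gas phase. A standard state is the reference pressure or concentration at which each species is taken to stand when a free energy is quoted for dissolved molecules. Moving to that reference, the harmonic treatment gives a barrier that comes to 17.6 kcal/mol in free energy (harmonic, 1 M) above the complex of the two partners at ωB97M-V/def2-TZVP//B3LYP-D3(BJ)/def2-SVP in the gas phase. The Grimme treatment gives a barrier that comes to 16.4 kcal/mol in free energy (low modes after Grimme, 1 M) above the complex of the two partners at ωB97M-V/def2-TZVP//B3LYP-D3(BJ)/def2-SVP in the gas phase.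

Now we leave the structures where they are and change only the method. How far does the height move? With the saddle point and the minima on both sides kept as optimised at B3LYP-D3(BJ)/def2-SVP, the barrier in electronic energy above the complex of the two partners in the gas phase comes to 10.6 kcal/mol at B3LYP-D3(BJ)/def2-SVP, 12.4 kcal/mol at B3LYP/6-31G(d), 10.3 kcal/mol at B3LYP-D3(BJ)/6-31G(d), 6.9 kcal/mol at PBE0-D3(BJ)/def2-SVP and 13.4 kcal/mol at ωB97M-V/def2-TZVP. We take three of those entries against the level of the geometries. On the first, set against B3LYP-D3(BJ)/def2-SVP, B3LYP/6-31G(d)//B3LYP-D3(BJ)/def2-SVP raises the barrier, counted from the complex of the two partners, by 1.8 kcal/mol; both barriers are in electronic energy in the gas phase. On the second, set against B3LYP-D3(BJ)/def2-SVP, B3LYP-D3(BJ)/6-31G(d)//B3LYP-D3(BJ)/def2-SVP moves the barrier, counted from the complex of the two partners, by 0.3 kcal/mol: the two values count as about the same; both barriers are in electronic energy in the gas phase. On the third, set against B3LYP-D3(BJ)/def2-SVP, PBE0-D3(BJ)/def2-SVP//B3LYP-D3(BJ)/def2-SVP lowers the barrier, counted from the complex of the two partners, by 3.7 kcal/mol; both barriers are in electronic energy in the gas phase.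

Where does the step lead? It ends in `[CH2:1]=[C:5]=[C:8](C)[C@@H:9](CF)[O:7][B:4]1OCCO1`, with boron on O7. The step has a reaction energy of -34.3 kcal/mol in electronic energy between the minima at the two ends of the path at B3LYP-D3(BJ)/def2-SVP in the gas phase. It also has a reaction energy of -33.0 kcal/mol in electronic energy between the minima at the two ends of the path at ωB97M-V/def2-TZVP//B3LYP-D3(BJ)/def2-SVP in the gas phase.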